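On seeing `C[N:2](C)[C:3](=O)[N:1](C)[C:6]#N`, the forecaster pictured the cyano group passing from one nitrogen to the other while the urea falls apart. The drawn structures say what must happen. N2-C6 forms. N1-C6 breaks, N2-C3 breaks, and the fragments are `C[N:1]=[C:3]=O` and `C[N:2](C)[C:6]#N`. The reacting atoms N1, C6, N2 and C3 make a ring of four atoms at the transition state.

How high would the barrier be? The forecaster mistakenly reasoned that the dimethylamino nitrogen should be a good nucleophile toward the nitrile carbon, though a urea nitrogen, with its lone pair delocalised into the carbonyl group, is a poor one. It reasoned that a small, linear cyano group could migrate between heteroatoms with some ease. Against this, the forecaster argued that two strong bonds would have to stretch at once in a four-centre array. It thought that the leaving nitrogen would give up its conjugation with the carbonyl group only gradually. The barrier was therefore expected to lie above that of an ordinary nucleophilic addition and below that of a homolytic cleavage.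

What would the saddle point look like? The forecaster assumed that bond making and bond breaking would be strongly coupled, so that the transition state should stand midway along the path. The two bonds at N2 were expected to be of like length. The forecaster thought that the amide bond would resist cleavage, so that N2-C3 should be the shorter of the two and N2-C6 only partly made.

The geometry comes first. The new bond starts from nothing and ends as N2-C6 at 1.33 Å at the product end of the path. At the optimised saddle point the calculation finds N2-C6 at 1.46 Å at the transition state. The forecast of 1.95 Å for N2-C6 is 0.49 Å longer than the calculated value.

Next is the urea bond to the dimethylamino nitrogen. It begins as N2-C3 at 1.37 Å at the reactant end of the path, and the saddle point has N2-C3 at 1.63 Å at the transition state. For this distance, the forecast of 1.85 Å for N2-C3 is 0.22 Å longer than the calculated value. The guess that N2-C3 would be shorter than N2-C6 at the saddle point does not hold.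

The third bond of the ring is the one that lets the cyano group go. It begins as N1-C6 at 1.34 Å at the reactant end of the path. At the saddle point, N2-C3 at the transition state, 1.63 Å, is shorter than N1-C6, 1.90 Å. The motion across the saddle belongs to a single imaginary frequency of 274i cm-1, and within that mode N1-C6 makes up 77% of the stretching of the three forming and breaking bonds in the imaginary mode.

How far have the bonds come? A convention is needed here: by bond order is meant the Wiberg bond order in the IAO basis, by charge the IAO charge, at B3LYP-D3(BJ)/def2-SVP. By that count, N2-C6 stands at 73% of its change in bond order at the transition state, and N1-C6 stands at 68% of its change in bond order. For the urea bond, N2-C3 stands at 46% of its change in bond order. On average the three forming and breaking bonds stand at 62% of their change in bond order. As to where the saddle point lies on the path, the blind forecast that the transition state would be central does not hold: the saddle point is late.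

What remains is the height of the climb. For the energies, the level is ωB97M-V/def2-TZVP//B3LYP-D3(BJ)/def2-SVP in the gas phase and the energies are given in electronic energy, unless something else is named; a barrier is counted from the minimum at the reactant end of the path. The two fragments lie above the urea, with a reaction energy in electronic energy between the minima at the two ends of the path at ωB97M-V/def2-TZVP//B3LYP-D3(BJ)/def2-SVP in the gas phase that comes to 12.8 kcal/mol. The step has a barrier in electronic energy above the minimum at the reactant end of the path at ωB97M-V/def2-TZVP//B3LYP-D3(BJ)/def2-SVP in the gas phase that comes to 50.7 kcal/mol. Against that number, the blind forecast of 40.0 kcal/mol for the barrier in electronic energy above the minimum at the reactant end of the path at ωB97M-V/def2-TZVP//B3LYP-D3(BJ)/def2-SVP in the gas phase lies 10.7 kcal/mol under the calculated value.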